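Begin with the drawn structures. The alkyne `C[C:3]#[C:7]C1OCCO1` is common to both reactions, with a methyl group on C3 and a cyclic acetal on C7. Its partner in the hydrogen member is the diazo compound `[CH2:2]=[N+:1]=[N-:9]`, whose C2 bears two hydrogens. Its partner in the acetyl member is `CC(=O)[CH:2]=[N+:1]=[N-:9]`, whose C2 bears one hydrogen and an acetyl group. The two reactions are drawn as `[CH2:2]=[N+:1]=[N-:9].C[C:3]#[C:7]C1OCCO1>>C[C:3]1=[C:7](C2OCCO2)[CH2:2][N:1]=[N:9]1` and `CC(=O)[CH:2]=[N+:1]=[N-:9].C[C:3]#[C:7]C1OCCO1>>CC(=O)[C@@H:2]1[N:1]=[N:9][C:3](C)=[C:7]1C1OCCO1`. In each, C2-C7 forms and N9-C3 forms, and the product holds a ring of five atoms made of C2, N1, N9, C3 and C7.

What does the one change touch? The acetyl group stands directly on C2, a reacting atom and one end of the new bond C2-C7. The acetal on C7 stands at the other end of that bond, and it is present in both reactions. The carbonyl carbon of the acetyl group is bonded to C2 and takes no part in the bonds that form.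

What should such a group do to the barrier? The forecaster reasoned that the filled orbital of the diazo partner would donate from C2 into the empty orbital of the alkyne. It thought that a C2 with only hydrogens would keep its full nucleophilic character. It reasoned that the carbonyl of the acetyl group would draw density from C2 and lower the energy of that orbital. It expected the conjugation of the carbonyl with the diazo system to be partly given up as C2 bonds to C7. The forecaster concluded that the hydrogen member would have the lower barrier and guessed a figure for the gap between the two.

Unless something else is named, barriers are counted from the complex of the two partners and given in electronic energy, in the gas phase, at ωB97M-V/def2-TZVP//B3LYP-D3(BJ)/def2-SVP. On the order of the two members, the blind forecast that the hydrogen member would have the lower barrier holds: the barrier in electronic energy above the complex of the two partners at ωB97M-V/def2-TZVP//B3LYP-D3(BJ)/def2-SVP in the gas phase for the acetyl member, 23.2 kcal/mol, is higher than that for the hydrogen member, 20.2 kcal/mol. The blind forecast of 4.0 kcal/mol for the gap by which the hydrogen member would lie below the other, both barriers taken in electronic energy above the complex of the two partners at ωB97M-V/def2-TZVP//B3LYP-D3(BJ)/def2-SVP in the gas phase, came out 1.0 kcal/mol too large, which counts as a hit. In the calculation, the barrier in electronic energy above the complex of the two partners at ωB97M-V/def2-TZVP//B3LYP-D3(BJ)/def2-SVP in the gas phase of the acetyl member lies 3.0 kcal/mol above that of the hydrogen member.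

What do the two transition states look like? The group that was changed stands on C2. The bond to ask about is C2-C7. The optimised structure of the hydrogen member has lengths of 2.23 Å for C2-C7 and 2.39 Å for N9-C3 at the transition state of the hydrogen member. That of the acetyl member has lengths of 2.21 Å for C2-C7 and 2.27 Å for N9-C3 at the transition state of the acetyl member.

By bond order is meant the Wiberg bond order in the IAO basis, at B3LYP-D3(BJ)/def2-SVP. Set side by side on that measure, the two members are about the same in the C2-C7 distance, the share of its change in bond order that C2-C7 has made and the share of its change in bond order that N9-C3 has made, all at the transition state. As for the place on the path, the transition state is early in both members.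

Where does each reaction end? Both products hold the new ring of five atoms. The reaction energy in electronic energy between the minima at the two ends of the path at ωB97M-V/def2-TZVP//B3LYP-D3(BJ)/def2-SVP in the gas phase for the hydrogen member, -53.8 kcal/mol, is lower than that for the acetyl member, -46.0 kcal/mol.

The other new bond is N9-C3, between the terminal nitrogen N9 and the methyl-bearing C3. N9-C3 at the transition state of the acetyl member, 2.27 Å, is shorter than that bond at the transition state of the hydrogen member, 2.39 Å. How does the barrier go with the N9-C3 distance at the transition state?

In this pair the lower barrier in electronic energy above the complex of the two partners at ωB97M-V/def2-TZVP//B3LYP-D3(BJ)/def2-SVP in the gas phase goes with the longer N9-C3 distance at the transition state.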